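`c1ccc([N+:9](=[CH2:5])[O-:8])cc1.c1cc(C[C:2]#[CH:1])co1`

Let us put on the board the two bonds that have to be made, C5-C2 and O8-C1, in `c1ccc([N+:9](=[CH2:5])[O-:8])cc1.c1cc(C[C:2]#[CH:1])co1>>c1ccc([N:9]2[CH2:5][C:2](Cc3ccoc3)=[CH:1][O:8]2)cc1`. No bond is drawn as broken. C5-N9 drops to a single bond, and C2-C1 is drawn triple on the left and double on the right. C5 and O8 are both bonded to N9, and C1 and C2 are bonded to each other, so a ring of five atoms closes: C1, C2, C5, N9, O8. The phenyl group stays on N9, and C2 keeps its methylene group with the furan ring on it. As drawn, from left to right, this step is a 1,3-dipolar cycloaddition of a nitrone to an alkyne.

Now we have our questions. How high is the climb to the saddle point? From which zero do we count it? What becomes of the number when we change the method on the same structures, and what when we change the medium?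

We need a convention on the board: unless the sentence names something else, read every energy as electronic energy at ωB97M-V/def2-TZVP on geometries from B3LYP-D3(BJ)/def2-SVP in the gas phase and every barrier as measured from the separated molecules. Our saddle point then stands at a barrier of 9.4 kcal/mol at ωB97M-V/def2-TZVP//B3LYP-D3(BJ)/def2-SVP in the gas phase, in electronic energy, above the separated molecules.

Two partners can also rest together before they react. The reactant end of the path is such a complex, a minimum of its own, and from it the climb comes out as a barrier of 16.0 kcal/mol at ωB97M-V/def2-TZVP//B3LYP-D3(BJ)/def2-SVP in the gas phase, in electronic energy, above the complex of the two partners. So we have one saddle point and two zeros. How far apart do those zeros lie? Counted from the complex of the two partners the barrier in electronic energy at B3LYP-D3(BJ)/def2-SVP in the gas phase is 8.7 kcal/mol higher than counted from the separated molecules. The depth of the complex is no sharp number here: in a double-zeta basis close partners borrow each other's basis functions, and that lowers both the complex and the transition state by a few kcal/mol against the separated molecules.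

Now we keep the structures and change only the method. What does each one say? Level after level on the same structures (the saddle point and the minima on both sides, from B3LYP-D3(BJ)/def2-SVP), the barrier in electronic energy above the separated molecules in the gas phase reads 3.9 kcal/mol at B3LYP-D3(BJ)/def2-SVP, 3.1 kcal/mol at B3LYP-D3(BJ)/6-31G(d), 6.3 kcal/mol at M06-2X/6-31G(d), 6.5 kcal/mol at ωB97X-D/def2-SVP and 9.4 kcal/mol at ωB97M-V/def2-TZVP. Let us take the shifts one at a time. In electronic energy in the gas phase, the change from B3LYP-D3(BJ)/def2-SVP to B3LYP-D3(BJ)/6-31G(d)//B3LYP-D3(BJ)/def2-SVP moves the barrier, counted from the separated molecules, by 0.8 kcal/mol: the two values count as about the same. Next, in electronic energy in the gas phase, the change from B3LYP-D3(BJ)/def2-SVP to M06-2X/6-31G(d)//B3LYP-D3(BJ)/def2-SVP raises the barrier, counted from the separated molecules, by 2.4 kcal/mol. And then, in electronic energy in the gas phase, the change from B3LYP-D3(BJ)/def2-SVP to ωB97X-D/def2-SVP//B3LYP-D3(BJ)/def2-SVP raises the barrier, counted from the separated molecules, by 2.6 kcal/mol.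

The medium comes last, with two solvents and two continuum models to go through. At B3LYP-D3(BJ)/def2-SVP, in electronic energy, a conductor-like polarizable continuum model of toluene in place of the gas phase raises the barrier, counted from the separated molecules, by 1.8 kcal/mol. Switching the model, at B3LYP-D3(BJ)/def2-SVP, in electronic energy, the SMD (solvation model based on density) continuum model of toluene in place of the gas phase raises the barrier, counted from the separated molecules, by 1.9 kcal/mol. Now the other solvent: at B3LYP-D3(BJ)/def2-SVP, in electronic energy, a conductor-like polarizable continuum model of acetonitrile in place of the gas phase raises the barrier, counted from the separated molecules, by 3.2 kcal/mol. And with its other model, at B3LYP-D3(BJ)/def2-SVP, in electronic energy, the SMD (solvation model based on density) continuum model of acetonitrile in place of the gas phase raises the barrier, counted from the separated molecules, by 2.7 kcal/mol.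

Where does the step lead? The step has a reaction energy of -46.0 kcal/mol at B3LYP-D3(BJ)/def2-SVP in the gas phase, in electronic energy, between the minima at the two ends of the path. The step also has a reaction energy of -47.3 kcal/mol at ωB97M-V/def2-TZVP//B3LYP-D3(BJ)/def2-SVP in the gas phase, in electronic energy, between the minima at the two ends of the path.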